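Notes to self on one fragmentation step. The forecaster could see the drawn structures, the list of bonds that change, and the level and medium that were asked about. It could not see any energy, any length or any bond order from the calculation.

The step itself is `[H]/N=[N:3]/[N:1]=[C:4](N)\[CH:5]=N\[H]>>N[C:4]#[N:1].[H]/N=[N:3]/[CH:5]=N/[H]`. The reactant is `[H]/N=[N:3]/[N:1]=[C:4](N)\[CH:5]=N\[H]`. In it C4 carries the amino group, is bonded to C5 and is doubly bonded to N1, and N1 is bonded to N3. The products are `N[C:4]#[N:1]` and `[H]/N=[N:3]/[CH:5]=N/[H]`. Between the two drawings C5-N3 forms, C4-C5 breaks and N1-N3 breaks, and C4-N1 is drawn double in the reactant and triple in the product. The four reacting atoms C4, C5, N3 and N1 make a four-membered ring at the transition state.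

Now the forecast. The forecaster pictured the step as a shift of the group at C5 from carbon to nitrogen, coupled with the splitting of the ring of four atoms. It reasoned that a lone pair on N3 could reach C5, so that the new bond would have the character of an addition and the cost would be reduced. The forecaster thought the amino group on C4 would help the developing triple bond and would support the departing electron pair. It judged that the products should be a comfortable pair. The forecaster argued that breaking a carbon-carbon bond and a nitrogen-nitrogen bond in one four-centre motion should nonetheless be costly, and it guessed its barrier on that balance. For the geometry, the forecaster expected both scissions to be evenly developed, with C4-C5 stretched clearly beyond a single bond and N1-N3 lengthened to a smaller value. With the new contact also forming, the transition state should then be central.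

Now the calculation, geometry before energies. The saddle point shows lengths of 1.64 Å for C5-N3 and 1.68 Å for C4-C5 and 1.92 Å for N1-N3 at the transition state. A word on terms: by bond order is meant the Wiberg bond order in the IAO basis, by charge the IAO charge, at B3LYP-D3(BJ)/def2-SVP on the data set's geometries. The calculation gives C5-N3 with a bond order of 0.69 at the transition state, C4-C5 with a bond order of 0.66 and N1-N3 with a bond order of 0.51. For the fourth bond of the ring it gives C4-N1 with a bond order of 1.92. On how far each has come: C5-N3 has made 59% of its change in bond order, and C4-C5 has made 33% of its change in bond order. For the third bond, N1-N3 has made 54% of its change in bond order. The two scissions are thus less evenly developed than forecast, with N1-N3 further along than C4-C5. Over all of them, the three forming and breaking bonds have made 49% of their change in bond order on average.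

For the energies the convention comes in here: energies are given in electronic energy at B3LYP-D3/TZVP in the gas phase, unless something else is named, and a barrier is counted from the reactant as the data set optimised it on its own. The RGD1 data set reports no path followed from this saddle point at a DFT level; it assigned the saddle point to this reaction with a trained classifier; the energies, at B3LYP-D3/TZVP, are the set's own, and the bond orders and charges are ours, at B3LYP-D3(BJ)/def2-SVP on the set's geometries. The calculation gives a 59.6 kcal/mol barrier in electronic energy at B3LYP-D3/TZVP in the gas phase (above the reactant as the data set optimised it on its own). Between the two sides it gives a 10.4 kcal/mol reaction energy in electronic energy at B3LYP-D3/TZVP in the gas phase (between the molecules of the two sides, each as the data set optimised it on its own). For the back reaction it gives a reverse barrier of 49.2 kcal/mol in electronic energy at B3LYP-D3/TZVP in the gas phase (above the separate products, each as the data set optimised it on its own).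

Verdicts, item by item. On the barrier: the blind forecast of 40.0 kcal/mol for the barrier in electronic energy at B3LYP-D3/TZVP in the gas phase (above the reactant as the data set optimised it on its own) was 19.6 kcal/mol too low. On the carbon-carbon bond: the blind forecast of 2.05 Å for C4-C5 at the transition state was 0.37 Å too long. On the nitrogen-nitrogen bond: the forecast of 1.80 Å for N1-N3 was 0.12 Å too short, which counts as a hit. On the position of the saddle point: the blind forecast that the transition state would be central holds: the saddle point is central.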